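`[CH:4]#[N+:5][S-:8].C[C:6](C)=[CH:2]C=O>>C[C:6]1(C)[CH:4]=[N:5][S:8][C@@H:2]1C=O`

`[CH:4]#[N+:5][S-:8].CN(C)C(=O)[CH:2]=[C:6](C)C>>CN(C)C(=O)[C@@H:2]1[S:8][N:5]=[CH:4][C:6]1(C)C`

The two reactions shown share their class: either one, taken from left to right as drawn, is a 1,3-dipolar cycloaddition of a nitrile sulfide to an alkene.

The left-hand side of the formyl member and that of the dimethylcarbamoyl member hold the same nitrile sulfide, a chain of C4, N5 and S8 with a triple bond C4-N5, a formal positive charge on N5 and a formal negative charge on S8. The partner in each is an alkene with a double bond C6-C2, in which C6 bears two methyl groups and C2 bears one hydrogen and one carbonyl group. The right-hand side of each reaction is a single molecule with a five-membered ring of one sulfur, one nitrogen and three carbon atoms. Two bonds form in both reactions: C4-C6 and S8-C2. C6-C2 drops to a single bond, and C4-N5 stands as a double bond on the right-hand side, where the formal charges are gone. No pair of bonded atoms on the left-hand side is parted on the right-hand side. The one group changed is the carbonyl group on C2: formyl in the formyl member, dimethylcarbamoyl in the dimethylcarbamoyl member. It sits directly on an atom whose bonds change, on each side: on the alkene carbon C2 on the left-hand side, and on the ring carbon C2, bonded to S8 and C6, on the right-hand side.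

The reaction energies compared are electronic ones, for the gas phase; one definition serves both members: right-hand side less left-hand side, taken between the separate, relaxed molecules of the two sides; reaction energies are ranked with their signs, the more negative being the lower, and not ranked at 1.0 kcal/mol or less apart; the structures of reactants and products were optimised once, at B3LYP-D3(BJ)/def2-SVP, and both levels use them. At B3LYP-D3(BJ)/def2-SVP, -39.1 kcal/mol is computed as the reaction energy of the formyl member, -41.4 kcal/mol as that of the dimethylcarbamoyl member: the dimethylcarbamoyl member is lower in reaction energy by 2.3 kcal/mol. The formyl member's reaction energy at ωB97M-V/def2-TZVP amounts to -49.1 kcal/mol, the dimethylcarbamoyl member's to -49.3 kcal/mol: a difference of 0.2 kcal/mol, too close to call. The difference, the dimethylcarbamoyl member's reaction energy less the formyl member's, is what a formal exchange would cost or give: the dimethylcarbamoyl member's reaction forwards together with the formyl member's backwards. The formyl member's reaction energy shifts by -10.0 kcal/mol between B3LYP-D3(BJ)/def2-SVP and ωB97M-V/def2-TZVP; the dimethylcarbamoyl member's shifts by -7.9 kcal/mol: the difference goes from -2.3 kcal/mol to -0.2 kcal/mol, a change of 2.1 kcal/mol. The count for this class covers 1,131 pairs built from 621 reactions: one reaction energy shifts by 7.4 kcal/mol and a pair's difference by 0.5 kcal/mol (median sizes); in eight pairs out of ten the difference changes by 1.1 kcal/mol at most; 879 pairs can be ranked at B3LYP-D3(BJ)/def2-SVP, and at ωB97M-V/def2-TZVP the ranking is unchanged in 798, reversed in none and lost, as too close, in 81; this pair was itself counted. If a further pair from the class is to be judged, take the difference at ωB97M-V/def2-TZVP to be its value at B3LYP-D3(BJ)/def2-SVP: within 1.1 kcal/mol of that value eight times out of ten; the ranking is kept in 798 of 879 ranked pairs; one reaction energy alone shifts by 7.4 kcal/mol in the median, at least double the 0.5 kcal/mol of a difference; whether either level is right in itself, these counts do not say. The rule, applied to this pair, misses by 2.1 kcal/mol, outside the 1.1 kcal/mol allowed; at B3LYP-D3(BJ)/def2-SVP the lower reaction energy belongs to the dimethylcarbamoyl member; at ωB97M-V/def2-TZVP the call is too close.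

How often such an estimate holds was counted on some computed cases of the class; for further cases it may hold less often.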